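How much of the new ring exists at the transition state? I start from the drawing: `N#C[C:5]#[N+:8][N-:3]c1ccccc1.C1C[C:6](=[O:7])C1>>N#C[C:5]1=[N:8][N:3](c2ccccc2)[C:6]2(CCC2)[O:7]1`. The step drawn here, read from left to right, is a 1,3-dipolar cycloaddition of a nitrile imine to a carbonyl group. Partner A is `N#C[C:5]#[N+:8][N-:3]c1ccccc1`, which bears N3, C5 and N8, and partner B is `[O:7]=[C:6]1CCC1`, which bears C6 and O7.

I read partner A along its chain. C5 carries the cyano group and is drawn with a triple bond to N8. N8 bears the formal plus charge. N3 bears the formal minus charge and carries the phenyl ring. Now partner B. It is a four-membered ring, and C6 is its carbonyl carbon, doubly bonded to O7.

Next, the bookkeeping. Two bonds have to form: C5-O7 and N3-C6. O7-C6 drops to a single bond. C5-N8 is drawn triple on the left and double on the right. N8-N3 is drawn single on both sides. The atoms C5, N8, N3, C6 and O7 close into a five-membered ring. C6 stays in its four-membered ring, so the product has two rings sharing that carbon. The cyano group stays on C5 and the phenyl ring stays on N3.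

That leaves my questions. How long are the new bonds at the transition state? Do the bonds change in a single stage or in several? Which partner gives electrons? What does the bending of each partner cost?

I take the geometry now. At the transition state the reacting atoms form a ring of five atoms. The optimised structure has lengths of 1.92 Å for C5-O7 and 2.35 Å for N3-C6 at the transition state. The product has C5-O7 measuring 1.36 Å at the product end of the path and N3-C6 measuring 1.47 Å.

Lengths alone leave me short of an answer, so I turn to bond orders. Here, by bond order is meant the Wiberg bond order in the IAO basis, by charge the IAO charge, at B3LYP-D3(BJ)/def2-SVP. How far has each new bond come? C5-O7 stands at 33% of its change in bond order at the transition state, and N3-C6 stands at 20% of its change in bond order. The two forming bonds have made 27% of their change in bond order on average. That answers my opening question.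

And the bonds present from the start? The optimised structure has C5-N8 with a bond order of 1.88, O7-C6 with a bond order of 1.61 and N8-N3 with a bond order of 1.41.

Where on the path does this point lie? The transition state is early. Along the path the bonds change in one stage.

I settle the electrons next. Partner B has given up 0.09 e of charge at the transition state, and partner A has taken up 0.09 e of charge at the transition state.

Now I can go to the energies. Here the level is ωB97M-V/def2-TZVP//B3LYP-D3(BJ)/def2-SVP in the gas phase, energies are told in electronic energy and a barrier is measured from the separated molecules, save where something else is named. How high is the climb? The calculation gives a 7.3 kcal/mol barrier at ωB97M-V/def2-TZVP//B3LYP-D3(BJ)/def2-SVP in the gas phase, in electronic energy, above the separated molecules.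

What does the bending cost? The 20.1 kcal/mol of electronic energy to distort partner A, the 3.9 kcal/mol of electronic energy to distort partner B and the electronic interaction energy of -18.4 kcal/mol between them add up to the barrier of 5.6 kcal/mol in electronic energy above the separated molecules at B3LYP-D3(BJ)/def2-SVP in the gas phase.

Where does the step end? It ends at a reaction energy of -52.8 kcal/mol at ωB97M-V/def2-TZVP//B3LYP-D3(BJ)/def2-SVP in the gas phase, in electronic energy, between the separate, relaxed molecules of the two sides.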